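What does it cost to run `c1ccc(-c2c[cH:2][cH:11][cH:10][c:5]2[O:4][CH2:1][CH:8]=[CH2:9])nc1>>C1=C(c2ccccn2)[C:5](=[O:4])[C@H:10]([CH2:9][CH:8]=[CH2:1])[CH:11]=[CH:2]1`, and what does its transition state look like?

On seeing these structures the forecaster thought of the price: the ring would have to give up its aromatic character on the way to a dienone. The step drawn here, read from left to right, is a Claisen-type [3,3]-sigmatropic rearrangement of an allyl vinyl or allyl aryl ether, sulfide or amine. Let us read the drawing slowly. O4 sits on the ring carbon C5 and carries the allyl chain of C1, C8 and C9. C10 is the neighbour of C5 that bears a hydrogen, and the pyridyl group stands on the other neighbour of C5. The new bond C10-C9 forms and O4-C1 breaks, while C5-O4 rises to a double bond, C1-C8 rises to a double bond and C8-C9 drops to a single bond.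

The forecaster argued that the loss of aromatic character would dominate the cost and that the strong carbonyl bond at C5 would repay part of it. The pyridyl group should change the barrier only mildly. The forecaster concluded that the barrier would sit in the usual range for dearomatizing shifts of this sort. For the geometry, the forecaster reasoned that O4-C1 would stretch readily as a weak allylic ether bond, while C10 would stay reluctant to pyramidalize. C10-C9 should therefore stay a little longer than O4-C1 at the transition state. Both changes should be roughly midway, so the forecaster concluded that the transition state would sit centrally on the path.

Now let us turn to the calculation. Here the level is ωB97X-D/def2-TZVP//B3LYP-D3(BJ)/def2-SVP in the gas phase, energies are told in electronic energy and a barrier is measured from the minimum at the reactant end of the path, save where something else is named. The climb comes out as a barrier of 37.0 kcal/mol at ωB97X-D/def2-TZVP//B3LYP-D3(BJ)/def2-SVP in the gas phase, in electronic energy, above the minimum at the reactant end of the path. The blind forecast of 33.0 kcal/mol for the barrier in electronic energy above the minimum at the reactant end of the path at ωB97X-D/def2-TZVP//B3LYP-D3(BJ)/def2-SVP in the gas phase proved 4.0 kcal/mol too low. The dienone at the far end of the step comes with a reaction energy of 7.5 kcal/mol at ωB97X-D/def2-TZVP//B3LYP-D3(BJ)/def2-SVP in the gas phase, in electronic energy, between the minima at the two ends of the path.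

Next, the geometry. The ring in which the bonds form and break is a chair at the saddle point: its six atoms lie roughly as in the chair form of cyclohexane. Take the bond that breaks: the path opens with O4-C1 at 1.43 Å at the reactant end of the path, and the saddle point has O4-C1 at 2.15 Å at the transition state. The forecast of 1.97 Å for O4-C1 proved 0.18 Å too short. For the bond that forms, the optimised structure has C10-C9 at 2.24 Å. The forecast of 2.25 Å for C10-C9 proved 0.01 Å too long, which counts as a hit.

Lengths alone leave open how far each bond has come, so we need one more measure. By bond order is meant the Wiberg bond order in the IAO basis, by charge the IAO charge, at B3LYP-D3(BJ)/def2-SVP. The two bonds that form and break show a bond order of 0.35 for C10-C9 at the transition state and a bond order of 0.28 for O4-C1. Around the ring the same structure carries a bond order of 1.44 for C5-O4, a bond order of 1.51 for C1-C8 and a bond order of 1.43 for C8-C9. On the oxygen, the path runs from O4 with a charge of -0.37 e at the reactant end of the path to O4 with a charge of -0.46 e at the transition state.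

Now put the bond orders on a common scale. C10-C9 has made 37% of its change in bond order, and O4-C1 has made 70% of its change in bond order. At the transition state, C10-C9 is less advanced than O4-C1. The path has a single stage. The two forming and breaking bonds have made 53% of their change in bond order on average at the transition state. As for its place on the path, the blind forecast that the transition state would be central holds: the transition state is central.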